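A: In `CO[C:9]1=[C:4](C(=O)N(C)C)[C@@H:3]2CC[C@H:1]1[C:5]2=[O:2]>>CO[C:9]1=[CH:1]CC[CH:3]=[C:4]1C(=O)N(C)C.[C-:5]#[O+:2]` the bonds to account for are C3-C5 and C1-C5: both break, and C5 leaves with O2 as carbon monoxide.

B: What does the reactant look like around those two bonds?

A: C5 bridges C1 and C3 across a six-membered carbon ring. That ring carries the methoxy group on C9 and the dimethylamide group on C4.

B: And what stays behind once the bridge has gone?

A: The same six-membered ring with two double bonds in it. C4-C9 drops to a single bond, while C3-C4 and C9-C1 rise to double bonds and, in the departing carbon monoxide, C5-O2 rises to a triple bond.

As drawn, from left to right, this step is a cheletropic loss of carbon monoxide from a cyclic ketone to a diene.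

B: Where do the structures for this step come from?

A: The saddle point and the minima on both sides were optimised at B3LYP-D3(BJ)/def2-SVP in the gas phase. Every other level is a single point on those geometries.

B: Then two questions. How high is the barrier on these structures, and how far apart do the levels put it?

A: Here the level is B3LYP-D3(BJ)/def2-SVP in the gas phase, energies are told in electronic energy and a barrier is measured from the reactant at its lowest located minimum, save where something else is named. For the loss of carbon monoxide the calculation has a barrier of 34.3 kcal/mol in electronic energy above the reactant at its lowest located minimum at B3LYP-D3(BJ)/def2-SVP in the gas phase.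

B: And the single points, one by one?

A: The first of them brings a barrier of 35.0 kcal/mol in electronic energy above the reactant at its lowest located minimum at B3LYP/def2-SVP//B3LYP-D3(BJ)/def2-SVP in the gas phase. Next comes a barrier of 31.4 kcal/mol in electronic energy above the reactant at its lowest located minimum at B3LYP-D3(BJ)/def2-TZVP//B3LYP-D3(BJ)/def2-SVP in the gas phase. The remaining one yields a barrier of 42.2 kcal/mol in electronic energy above the reactant at its lowest located minimum at ωB97X-D/def2-SVP//B3LYP-D3(BJ)/def2-SVP in the gas phase.

B: Now the two ends of the step. Where do the diene and carbon monoxide lie, once apart, relative to the reactant?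

A: On the optimised structures there is a reaction energy that comes to 11.3 kcal/mol in electronic energy between the separate, relaxed molecules of the two sides at B3LYP-D3(BJ)/def2-SVP in the gas phase. The single points, in the same sequence, start with a reaction energy that comes to 7.5 kcal/mol in electronic energy between the separate, relaxed molecules of the two sides at B3LYP/def2-SVP//B3LYP-D3(BJ)/def2-SVP in the gas phase. Then comes a reaction energy that comes to 5.3 kcal/mol in electronic energy between the separate, relaxed molecules of the two sides at B3LYP-D3(BJ)/def2-TZVP//B3LYP-D3(BJ)/def2-SVP in the gas phase. The last entry is a reaction energy that comes to 15.0 kcal/mol in electronic energy between the separate, relaxed molecules of the two sides at ωB97X-D/def2-SVP//B3LYP-D3(BJ)/def2-SVP in the gas phase.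

B: Back to the barrier. What does the dispersion term do to it?

A: At B3LYP-D3(BJ)/def2-SVP, in electronic energy, the D3(BJ) dispersion term moves the barrier, counted from the reactant at its lowest located minimum, by 0.7 kcal/mol: the two values count as about the same.

B: And the change of basis set, with the dispersion term kept?

A: With B3LYP-D3(BJ)/def2-SVP as the reference, B3LYP-D3(BJ)/def2-TZVP//B3LYP-D3(BJ)/def2-SVP gives a barrier, counted from the reactant at its lowest located minimum, that is 2.9 kcal/mol lower, in electronic energy in the gas phase.

B: And the remaining level?

A: With B3LYP-D3(BJ)/def2-SVP as the reference, ωB97X-D/def2-SVP//B3LYP-D3(BJ)/def2-SVP gives a barrier, counted from the reactant at its lowest located minimum, that is 7.9 kcal/mol higher, in electronic energy in the gas phase.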